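`C=[C:3]([N:7]=[C:8]=O)[CH:2](C)O`

A ring of four atoms, C2, C3, N7 and C8, stands at the saddle point of this step, and the bonds change inside it: `C=[C:3]([N:7]=[C:8]=O)[CH:2](C)O>>C=[C:3]=[N:7][C:8](=O)[CH:2](C)O`. A carbon-carbon bond forms, a carbon-carbon bond breaks, a carbon-nitrogen single bond becomes a double bond and a carbon-nitrogen double bond becomes a single bond: this pattern the step shares with the other members of its class, steps that start from one molecule, all from two public data sets, all recomputed at one level. Membership goes by the changing bonds and by which of them share an atom, not by what else the molecule bears; the largest member has 10 non-hydrogen atoms.

What is the reactant? It is one open-chain molecule with an isocyanate group on an alkene carbon. C3 carries a methylene end through its double bond and is singly bonded to two neighbours, N7 of the isocyanate group and C2. N7 is doubly bonded to C8, and C8 carries a doubly bonded oxygen.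

What stands on C2? This is a secondary alcohol carbon: it bears one hydrogen, a methyl group and a hydroxyl group, and its fourth bond goes to C3.

Which bonds change, and between which atoms? C2-C3 breaks and C2-C8 forms, which gives C2 a new carbon partner. C3-N7 rises to a double bond, and N7-C8 drops to a single bond.

What is new in the product? C3 now bears two double bonds, one to the methylene carbon and one to N7, the unit of a ketenimine. C8 is now a carbonyl carbon singly bonded to N7 and to C2. Neither structure is drawn with a formal charge.

Measured from the minimum at the reactant end of the path, the two barriers share one level, B3LYP-D3(BJ)/def2-SVP, which also gave geometries and harmonic frequencies; the gas counts as ideal, 1 atm, 298.15 K; in this class one molecule passes through the saddle point. Zero-point energy, thermal enthalpy and entropy all change on the way up; the first two changes, and minus the temperature times the third, make the electronic barrier a free energy of activation. In electronic energy the barrier is 94.4 kcal/mol, in free energy 91.7 kcal/mol: this step's correction comes to -2.7 kcal/mol. 139 steps of the class are counted: their median correction is -2.2 kcal/mol, and four of five run from -4.0 kcal/mol to -0.6 kcal/mol; this step's correction lies inside that range. For a further step of the class: its electronic barrier less 2.2 kcal/mol, margin 1.8 kcal/mol: enough in at least four of five counted steps. On this step the rule predicts 92.2 kcal/mol, the calculation finds 91.7 kcal/mol, 0.5 kcal/mol away, inside the margin.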